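Which bonds have to be made and broken in `C/[N:1]=[N+:8](\C)[N-:6]C(=O)C(F)(F)F.C/[CH:4]=[CH:5]/C>>C[N:1]1[N:8](C)[N:6](C(=O)C(F)(F)F)[C@@H:5](C)[C@@H:4]1C`, and how high is the barrier of this step?

As drawn, from left to right, this step is a 1,3-dipolar cycloaddition of an azimine to an alkene.

Two bonds form, N1-C4 and N6-C5, and none breaks outright: N1-N8 drops to a single bond, and C4-C5 drops to a single bond. The azimine is a chain of three nitrogens, N1, N8 and N6. N1 is one terminus; it bears a methyl group and is joined to N8 by the double bond. N8, the central atom, bears a methyl group of its own and the formal positive charge. N6, the other terminus, bears the formal negative charge and a trifluoroacetyl group, whose carbonyl carbon is attached directly to N6 and carries the trifluoromethyl group. The alkene is a chain of four carbons whose double bond joins C4 and C5. Each of these two carbons bears one methyl group and one hydrogen, and the two methyl groups stand trans across the double bond as drawn. N1 pairs with C4, and N6 pairs with C5. The product holds a new five-membered ring of N1, N8, N6, C5 and C4, the formal charges are gone, and C4 and C5 are stereocentres, each bearing a nitrogen, a methyl group and a hydrogen.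

Both barriers count from the separated molecules, at B3LYP-D3(BJ)/def2-SVP in the gas phase, with geometries and harmonic frequencies of that level; in this class two molecules meet at the saddle point. Zero-point energy is what a molecule's vibrations keep at absolute zero; a barrier takes in its change from starting point to saddle point. +1.9 kcal/mol: that is the correction of this step, whose barrier is 5.7 kcal/mol in electronic energy and 7.6 kcal/mol with zero-point energy. The class is counted over 198 steps: their median correction is +1.6 kcal/mol, and four in five of them fall between +1.2 kcal/mol and +2.0 kcal/mol; the step told here lies inside that range. To estimate a further step of this class, add 1.6 kcal/mol to its electronic barrier and expect to be within 0.4 kcal/mol, as for at least four in five counted steps. Applied here the rule yields 7.3 kcal/mol, the calculation 7.6 kcal/mol; that leaves 0.3 kcal/mol, which is inside the margin. This step's electronic barrier is better taken from ωB97M-V/def2-TZVP, which on the same geometries gives 14.7 kcal/mol.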